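Could you take me through `[CH:6]#[CH:5].C[B:2](Br)[Br:9]>>C[B:2](Br)/[CH:6]=[CH:5]\[Br:9]`: which bonds change, and how high is its barrier?

C6-B2 forms, C5-Br9 forms and B2-Br9 breaks: those are the bonds to make and break. The step drawn here, read from left to right, is a haloboration of an alkyne, boron and the halogen adding to one side over four centres. The alkyne is ethyne: C6 and C5 are joined by a triple bond, and each bears one hydrogen. The other molecule is a borane: B2 bears a methyl group, Br9 and a second bromine, three neighbours in all. The product has a double bond between C6 and C5, with B2 and Br9 on the same side of it; C6 now bears boron and one hydrogen, C5 bromine and one hydrogen.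

Geometries from B3LYP-D3(BJ)/def2-SVP; on them electronic energies in the gas phase, barriers from the separated molecules. This step's barrier is 15.6 kcal/mol at M06-2X/def2-TZVP and 14.7 kcal/mol at ωB97M-V/def2-TZVP: it moves by -0.9 kcal/mol. Its class, 53 steps computed alike, has a median of -2.4 kcal/mol for that change, with eight of ten from -3.1 kcal/mol to -1.9 kcal/mol: this step lies over the upper end of that span. For a next step of this class computed alike, add the class's median to its barrier at M06-2X/def2-TZVP and allow 0.7 kcal/mol either way for the barrier at ωB97M-V/def2-TZVP: it held in eight of ten or more of these steps. This step's own barriers, 15.6 kcal/mol at M06-2X/def2-TZVP and 14.7 kcal/mol at ωB97M-V/def2-TZVP, differ by 0.9 kcal/mol; with the median added the sum reads 13.2 kcal/mol and misses by 1.5 kcal/mol: outside the allowance; for this one step adding the median widens the miss. The 53 steps counted include this step.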